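`O=C(C(F)(F)F)[C:7]#[N+:2][S-:8].C[CH:4]=[O:5]`

Which bonds between C7, O5, S8 and C4 have to be made and broken in `O=C(C(F)(F)F)[C:7]#[N+:2][S-:8].C[CH:4]=[O:5]>>C[C@H:4]1[S:8][N:2]=[C:7](C(=O)C(F)(F)F)[O:5]1`?

As drawn, from left to right, this step is a 1,3-dipolar cycloaddition of a nitrile sulfide to a carbonyl group.

Two bonds are new on the product side: C7-O5 and S8-C4. No bond is lost outright, though two change as drawn: C7-N2 is a triple bond on the left and a double bond on the right, and O5-C4 drops to a single bond.

The left side holds two molecules. The first, `O=C([C:7]#[N+:2][S-:8])C(F)(F)F`, is the nitrile sulfide, an open chain of C7, N2 and S8, with a formal positive charge on N2 and a formal negative charge on S8. Its carbon end, C7, carries a trifluoroacetyl group. The second molecule, `C[CH:4]=[O:5]`, is acetaldehyde, with C4 as the carbonyl carbon and O5 as the carbonyl oxygen; C4 bears a methyl group and a hydrogen.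

The right side holds one molecule, `C[C@@H:4]1[O:5][C:7](C(=O)C(F)(F)F)=[N:2][S:8]1`, with a five-membered ring made up of C4, S8, N2, C7 and O5. It is drawn with no formal charges. In this ring, C4 is bonded to both heteroatoms S8 and O5, and it is a stereocentre, drawn in one configuration. The trifluoroacetyl group stands on C7, the ring carbon of the new double bond to N2.

Energies, geometries and harmonic frequencies alike come from B3LYP-D3(BJ)/def2-SVP, gas phase; a reaction energy here is the product side's energy less the reactant side's, taken between the separate, relaxed molecules of the two sides; in this class two molecules become one.

This step's reaction energy is -34.6 kcal/mol in electronic energy and -30.6 kcal/mol with zero-point energy: a correction of +4.0 kcal/mol.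

Joining two molecules into one turns part of their free motion into vibrations; each vibration holds zero-point energy even at absolute zero, and the product side carries more of that energy.

Whatever the class, over 22,029 computed steps in which two molecules become one, the largest with 28 non-hydrogen atoms, the correction has a median of +4.5 kcal/mol, and four in five lie between +3.4 kcal/mol and +5.6 kcal/mol; for a step whose class is not counted, that gives: electronic reaction energy plus 4.5 kcal/mol, margin 1.1 kcal/mol. That margin comes from the classes counted, most of them cycloadditions, and holds less often outside them.

Narrowed to this class (63 counted steps) the median correction is +3.7 kcal/mol and four in five fall between +3.1 kcal/mol and +4.6 kcal/mol; this step lies inside that range.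

Knowing the class sharpens the estimate: add 3.7 kcal/mol to the electronic reaction energy of a further step to reach the one with zero-point energy, margin 0.9 kcal/mol, that range's farthest reach from its median; it is the correction's spread that the margin measures: how accurate the reaction energy is at this level is another matter.

Here the rule by the count of molecules yields -30.1 kcal/mol and the calculation -30.6 kcal/mol: a gap of 0.5 kcal/mol, inside that rule's margin of 1.1 kcal/mol.

By the class's rule the estimate is -34.6 kcal/mol plus 3.7 kcal/mol, or -30.9 kcal/mol: a gap of 0.3 kcal/mol to the computed -30.6 kcal/mol, inside that rule's margin of 0.9 kcal/mol; on this step the class's rule is the closer of the two. For steps of this kind the more reliable ωB97M-V/def2-TZVP puts the electronic reaction energy about 10 kcal/mol lower than B3LYP-D3(BJ)/def2-SVP does, which would make it about -45 kcal/mol for this step.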